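Let us put both channels on the board and see what they share. Both have the same reactant, `C/[C:9](O)=[N:5]\[CH:7]=[CH:4]\C`, a chain in which C9 carries a methyl group and a hydroxyl group and is doubly bonded to N5, N5 is singly bonded to C7, and C7 is doubly bonded to C4, which bears the other methyl group. In both products C9 has a new carbon-carbon bond and sits in a ring, C9-N5 drops to a single bond, and C7-N5 rises to a double bond. In both, the bond between C7 and C4 drops to a single bond. Each product is one molecule, an isomer of the reactant.

Now the fork, which lies in the carbon that C9 bonds to. We take channel 2 to begin with, written `C/[C:9](O)=[N:5]\[CH:7]=[CH:4]\C>>C[C:9]1(O)[N:5]=[C:7]1[CH2:4]C`. There C9-C7 forms, and the product `C[CH2:4][C:7]1=[N:5][C:9]1(C)O` holds a three-membered ring of C9, N5 and C7. C7 bears H7 in the reactant and has no hydrogen in the product: C7-H7 breaks and C4-H7 forms, which turns the propenyl end into an ethyl group outside the ring. Channel 1 is written `C/[C:9](O)=[N:5]\[CH:7]=[CH:4]\C>>C[C:9]1(O)[N:5]=[CH:7][CH:4]1C`. There C9-C4 forms, no hydrogen changes its place, and the product `C[CH:4]1[CH:7]=[N:5][C:9]1(C)O` holds a four-membered ring of C9, N5, C7 and C4.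

What do we want to know? How close is C9 to its new partner at each saddle point? Where is H7 between C7 and C4 in channel 2? How high is each barrier?

A word on terms before we go on: by bond order is meant the Wiberg bond order in the IAO basis, by charge the IAO charge, at B3LYP-D3(BJ)/def2-SVP on the data set's geometries.

We turn to the saddle point of channel 2, where three bonds are made or broken. The optimised structure has 1.60 Å for C4-H7 and 1.54 Å for C9-C7 and 1.19 Å for C7-H7 at the transition state of channel 2. On the ring bond against the new bond to hydrogen: C9-C7 is further along than C4-H7 at the transition state of channel 2. On the ring bond against the old bond to hydrogen: C9-C7 is further along than C7-H7 at the transition state of channel 2. For the charges there we find a charge of 0.37 e on C9 at the transition state of channel 2, a charge of -0.10 e on C4 and a charge of 0.22 e on H7.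

In channel 1 the reacting atoms form a ring of four atoms at the saddle point, and only one new bond is there to ask about. The geometry shows a C9-C4 distance of 2.08 Å at the transition state of channel 1. The two carbons of that bond carry a charge of 0.37 e on C9 and a charge of -0.23 e on C4. On where the two saddle points stand between their reactant and their products: the transition state is central in both channels.

Now we need energies, and we say how we count them: barriers are counted from the reactant as the data set optimised it on its own; unless something else is named they are given in electronic energy, in the gas phase, at B3LYP-D3/TZVP. The energies are the RGD1 data set's own, at B3LYP-D3/TZVP; the set assigned each saddle point to its reaction with a trained classifier and reports no path followed from any of them at a DFT level; bond orders and charges are ours, at B3LYP-D3(BJ)/def2-SVP on the data set's geometries.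

We look at the two products before the barriers. In the calculation, the reaction energy in electronic energy at B3LYP-D3/TZVP in the gas phase (between the molecules of the two sides, each as the data set optimised it on its own) on channel 2, 21.6 kcal/mol, is higher than that on channel 1, 15.1 kcal/mol.

And the barriers themselves, from the common reactant? Computed, from channel 1 to channel 2 the barrier in electronic energy at B3LYP-D3/TZVP in the gas phase (above the reactant as the data set optimised it on its own) goes up by 52.5 kcal/mol, from 36.4 kcal/mol to 88.9 kcal/mol. The verdict on the board: channel 1 has the lower barrier of the two channels told here.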